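`Br[C:7]([CH:9]=[CH2:3])=[CH2:1].CO/[CH:4]=[CH:8]/C=O`

When the group on C4 of a diene's partner is changed from methoxy to chloro, what happens to the barrier for closing the ring, and which bond at the transition state shows a difference?

What has been changed, and where does it sit? The diene is `Br[C:7]([CH:9]=[CH2:3])=[CH2:1]` in both reactions. Its partner is `CO/[CH:4]=[CH:8]/C=O` in the methoxy member and `O=C/[CH:8]=[CH:4]/Cl` in the chloro member. Each partner carries an aldehyde group on C8 and the varied group on C4, and these two carbons are joined by a double bond. C3-C4 forms and C1-C8 forms, giving a six-membered ring that keeps the bromine on C7. The varied group stands directly on C4, an atom that gains a bond, and next to C8, the other atom of the partner that gains one.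

How far does this one change reach into the barrier? Barriers are counted from the separated molecules; unless something else is named they are given in electronic energy, in the gas phase, at ωB97M-V/def2-TZVP//B3LYP-D3(BJ)/def2-SVP. In the calculation, going from the methoxy member to the chloro member lowers the barrier in electronic energy above the separated molecules at ωB97M-V/def2-TZVP//B3LYP-D3(BJ)/def2-SVP in the gas phase by 5.3 kcal/mol, from 23.3 kcal/mol to 18.0 kcal/mol. For the same structures, the barrier in electronic energy above the separated molecules at B3LYP-D3(BJ)/def2-SVP in the gas phase for the methoxy member, 16.8 kcal/mol, is higher than that for the chloro member, 11.1 kcal/mol.

Does the bond on the changed atom itself differ between the members? For how far bonds have come, by bond order is meant the Wiberg bond order in the IAO basis, at B3LYP-D3(BJ)/def2-SVP. C3-C4 ends on C4, the carrier of the varied group. The two members are about the same in the C3-C4 distance and the share of its change in bond order that C3-C4 has made, all at the transition state.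

Then what of the bond at the other end of the partner? C1-C8 ends on C8, next to the changed atom. In the optimised structures, C1-C8 at the transition state of the chloro member, 2.43 Å, is longer than that bond at the transition state of the methoxy member, 2.32 Å. As for its bond order, C1-C8 has covered 32% of the way to its product bond order at the transition state of the methoxy member, while C1-C8 has covered 27% of the way to its product bond order at the transition state of the chloro member.

How do the two new bonds stand against each other inside each member? In the methoxy member, C1-C8 at the transition state of the methoxy member, 2.32 Å, is longer than C3-C4, 2.14 Å. In the chloro member, C3-C4 at the transition state of the chloro member, 2.11 Å, is shorter than C1-C8, 2.43 Å, and C3-C4 is further along than C1-C8 at the transition state of the chloro member.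

Where on the path do these structures lie, and where does the step end? The transition state is early in both members. For the whole step, the reaction energy in electronic energy between the separate, relaxed molecules of the two sides at ωB97M-V/def2-TZVP//B3LYP-D3(BJ)/def2-SVP in the gas phase for the methoxy member, -39.3 kcal/mol, is higher than that for the chloro member, -48.5 kcal/mol.

Does the barrier go along with the C1-C8 distance at the transition state?

In this pair the lower barrier in electronic energy above the separated molecules at ωB97M-V/def2-TZVP//B3LYP-D3(BJ)/def2-SVP in the gas phase goes with the longer C1-C8 distance at the transition state.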